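`c1ccc(-c2cccc[c:5]2[N+:3]#[C-:8])cc1`

The bonds to be made and broken, C5-C8 and C5-N3, both run from the ring carbon C5 in `c1ccc(-c2cccc[c:5]2[N+:3]#[C-:8])cc1>>c1ccc(-c2cccc[c:5]2[C:8]#[N:3])cc1`. The step drawn here, read from left to right, is a rearrangement of an isocyanide to a nitrile. The starting molecule is a biphenyl: two six-membered benzene rings joined by a single carbon-carbon bond. The ring that holds C5 carries a two-atom group on that carbon, and C5 stands right next to the ring carbon that bears the second ring. C5 is bonded to two ring carbons and to N3. One of those ring neighbours carries the second ring and the other carries a hydrogen, while C5 itself has no hydrogen. N3 is bonded to C5 and to C8 and has no further partner. N3 and C8 are joined by a triple bond, with a formal positive charge drawn on N3 and a formal negative charge drawn on C8. C8 is the end atom of the group and carries no hydrogen. The step starts from one molecule and ends in one molecule, with the same atoms on both sides. C5-N3 breaks and C5-C8 forms in the same step. No hydrogen moves, no ring opens or closes, and the second ring and its link to the ring of C5 appear unchanged on the right-hand side. In the product C5 bears C8 in place of N3, C8 stands between C5 and N3, and N3 is the end atom, triply bonded to C8. This cyano group carries no formal charges. The geometries come from B3LYP-D3(BJ)/def2-SVP; the barriers, electronic energies in the gas phase, count from the reactant at its lowest located minimum. This step's barrier is 42.2 kcal/mol at B3LYP-D3(BJ)/def2-SVP and 39.7 kcal/mol at B3LYP-D3(BJ)/def2-TZVP: it moves by -2.5 kcal/mol. Of its class 192 steps are computed alike: for them that move has a median of -2.8 kcal/mol, and eight of ten lie between -3.4 kcal/mol and -2.5 kcal/mol: this step lies at the upper edge of that span. What to allow for on a next step of this class computed alike: 0.6 kcal/mol around the barrier at B3LYP-D3(BJ)/def2-SVP with the class's median added, as in eight of ten or more of these steps. For this step too the sum came within the allowance: 39.4 kcal/mol, 0.3 kcal/mol from its barrier at B3LYP-D3(BJ)/def2-TZVP.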